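`C/[N+:6]([O-:1])=[CH:7]/c1ccccc1F.C/[CH:4]=[CH:2]/C=O`

I start with what is drawn. C7 carries the fluorophenyl ring and a double bond to N6. N6 carries a methyl group and O1. In the other molecule, C4 carries a methyl group, C2 carries the formyl group, and a double bond joins C4 to C2. Here is the step: `C/[N+:6]([O-:1])=[CH:7]/c1ccccc1F.C/[CH:4]=[CH:2]/C=O>>C[N:6]1[O:1][C@@H:2](C=O)[C@H:4](C)[C@H:7]1c1ccccc1F`. The step drawn here, read from left to right, is a 1,3-dipolar cycloaddition of a nitrone to an alkene.

Now the bonds. C7-C4 forms. O1-C2 forms. C7-N6 drops to a single bond, and C4-C2 drops to a single bond. The product holds a ring of five atoms: N6, O1, C2, C4 and C7.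

I turn to the saddle point. There the reacting atoms form a ring of five atoms, the shape is exo, and the formyl group is s-cis. The saddle point and the minima on both sides were optimised at B3LYP-D3(BJ)/def2-SVP. Every other level is a single point on those structures. I have three questions. What does each other level do to the barrier? How high is the barrier at each level? What is the reaction energy at each level?

Unless the sentence names something else, read every energy as electronic energy at B3LYP-D3(BJ)/def2-SVP in the gas phase and every barrier as measured from the separated molecules.

I take the shifts one level at a time, beginning with the two levels that keep the basis set of the geometry. In electronic energy in the gas phase, the change from B3LYP-D3(BJ)/def2-SVP to B3LYP/def2-SVP//B3LYP-D3(BJ)/def2-SVP raises the barrier, counted from the separated molecules, by 11.0 kcal/mol. For the second of these, in electronic energy in the gas phase, the change from B3LYP-D3(BJ)/def2-SVP to PBE0-D3(BJ)/def2-SVP//B3LYP-D3(BJ)/def2-SVP lowers the barrier, counted from the separated molecules, by 1.5 kcal/mol.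

Now I leave that basis set. In electronic energy in the gas phase, the change from B3LYP-D3(BJ)/def2-SVP to M06-2X/6-31G(d)//B3LYP-D3(BJ)/def2-SVP raises the barrier, counted from the separated molecules, by 1.5 kcal/mol.

Two levels remain, and they share one basis set. In electronic energy in the gas phase, the change from B3LYP-D3(BJ)/def2-SVP to ωB97X-D/def2-TZVP//B3LYP-D3(BJ)/def2-SVP raises the barrier, counted from the separated molecules, by 7.5 kcal/mol. I close the shifts with the other one: in electronic energy in the gas phase, the change from B3LYP-D3(BJ)/def2-SVP to ωB97M-V/def2-TZVP//B3LYP-D3(BJ)/def2-SVP raises the barrier, counted from the separated molecules, by 5.2 kcal/mol.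

So how high is the barrier itself? I begin at the geometry's own level, where the calculation finds an 11.1 kcal/mol barrier in electronic energy above the separated molecules at B3LYP-D3(BJ)/def2-SVP in the gas phase. I keep the order of the shifts. Next I write down a 22.1 kcal/mol barrier in electronic energy above the separated molecules at B3LYP/def2-SVP//B3LYP-D3(BJ)/def2-SVP in the gas phase. Then comes a 9.6 kcal/mol barrier in electronic energy above the separated molecules at PBE0-D3(BJ)/def2-SVP//B3LYP-D3(BJ)/def2-SVP in the gas phase. After that I have a 12.6 kcal/mol barrier in electronic energy above the separated molecules at M06-2X/6-31G(d)//B3LYP-D3(BJ)/def2-SVP in the gas phase. I note an 18.6 kcal/mol barrier in electronic energy above the separated molecules at ωB97X-D/def2-TZVP//B3LYP-D3(BJ)/def2-SVP in the gas phase. My last barrier is a 16.3 kcal/mol barrier in electronic energy above the separated molecules at ωB97M-V/def2-TZVP//B3LYP-D3(BJ)/def2-SVP in the gas phase.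

Now the two ends of the path. What separates the product from the reactants? I begin again at the geometry's own level, with a reaction energy that comes to -21.3 kcal/mol in electronic energy between the separate, relaxed molecules of the two sides at B3LYP-D3(BJ)/def2-SVP in the gas phase. Next I write down a reaction energy that comes to -12.2 kcal/mol in electronic energy between the separate, relaxed molecules of the two sides at B3LYP/def2-SVP//B3LYP-D3(BJ)/def2-SVP in the gas phase. Then comes a reaction energy that comes to -28.6 kcal/mol in electronic energy between the separate, relaxed molecules of the two sides at PBE0-D3(BJ)/def2-SVP//B3LYP-D3(BJ)/def2-SVP in the gas phase. After that I have a reaction energy that comes to -32.6 kcal/mol in electronic energy between the separate, relaxed molecules of the two sides at M06-2X/6-31G(d)//B3LYP-D3(BJ)/def2-SVP in the gas phase. I note a reaction energy that comes to -23.5 kcal/mol in electronic energy between the separate, relaxed molecules of the two sides at ωB97X-D/def2-TZVP//B3LYP-D3(BJ)/def2-SVP in the gas phase. I end with a reaction energy that comes to -28.4 kcal/mol in electronic energy between the separate, relaxed molecules of the two sides at ωB97M-V/def2-TZVP//B3LYP-D3(BJ)/def2-SVP in the gas phase.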